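The cyclopropyl compound `[O-:6]/[S+:2]=[CH:8]/C1CC1` has its reacting atoms on either side of sulfur. C8 carries the cyclopropyl group and one hydrogen and is double-bonded to S2. S2 carries a formal positive charge, and O6, bonded to S2, carries a formal negative charge. The alkyne `C[C:7]#[C:3]Br` has two different ends as well: C7 bears a methyl group and C3 bears bromine.

C8 and O6 each have to bond to one alkyne carbon, and that can happen in two ways. On the path named bromo-bearing carbon at oxygen, C8-C7 forms and O6-C3 forms, giving `CC1=C(Br)OS[C@H]1C1CC1`. The labelled reaction is `C1CC1/[CH:8]=[S+:2]/[O-:6].C[C:7]#[C:3]Br>>C[C:7]1=[C:3](Br)[O:6][S:2][C@H:8]1C1CC1`. On the path named bromo-bearing carbon at carbon, C8-C3 forms and O6-C7 forms, giving `CC1=C(Br)[C@@H](C2CC2)SO1`. The labelled reaction is `C1CC1/[CH:8]=[S+:2]/[O-:6].C[C:7]#[C:3]Br>>C[C:7]1=[C:3](Br)[C@@H:8](C2CC2)[S:2][O:6]1`. Both products are drawn as rings of five atoms: C3, C7, C8, S2 and O6. The triple bond between C3 and C7 is drawn as a double bond in both products, and the double bond between C8 and S2 as a single bond.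

From these structures the forecaster reasoned that O6 would be the nucleophilic end of its molecule. The forecaster reasoned that bromine would pull electron density from C3 and make it the electrophilic end of the alkyne. The forecaster expected that O6 would pair with C3 and C8 with C7. The forecaster argued that the cyclopropyl group on C8 would have to approach alongside the large bromine on the other path. The forecaster judged that both effects would be small. The forecaster expected that the bromo-bearing carbon at oxygen path would have the lower barrier and that the two barriers would lie close together.

For the energies, the level is ωB97M-V/def2-TZVP//B3LYP-D3(BJ)/def2-SVP in the gas phase and the energies are given in electronic energy, unless something else is named; a barrier is counted from the separated molecules. On the order of the two paths, the blind forecast that the bromo-bearing carbon at oxygen path would have the lower barrier does not hold: the barrier in electronic energy above the separated molecules at ωB97M-V/def2-TZVP//B3LYP-D3(BJ)/def2-SVP in the gas phase on the bromo-bearing carbon at carbon path, 20.3 kcal/mol, is lower than that on the bromo-bearing carbon at oxygen path, 24.3 kcal/mol. The blind forecast of 2.5 kcal/mol for the gap by which the bromo-bearing carbon at oxygen path would lie below the other, both barriers taken in electronic energy above the separated molecules at ωB97M-V/def2-TZVP//B3LYP-D3(BJ)/def2-SVP in the gas phase, came out 6.5 kcal/mol too large.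

Now the two transition states. Each path reaches one in which the reacting atoms form a ring of five atoms. For how far each bond has come, the bond orders are of Wiberg's kind, in the IAO basis, at B3LYP-D3(BJ)/def2-SVP. The path with C8-C7 and O6-C3 as its new bonds shows 2.32 Å for C8-C7 and 2.13 Å for O6-C3 at the transition state of the bromo-bearing carbon at oxygen path. C8-C7 and O6-C3 are about equally far along at the transition state of the bromo-bearing carbon at oxygen path. The path with C8-C3 and O6-C7 as its new bonds shows 2.29 Å for C8-C3 and 2.19 Å for O6-C7 at the transition state of the bromo-bearing carbon at carbon path. The transition state is early in both paths. Side by side, the two paths are about the same in the mean share of their change in bond order that the two forming bonds have made and the synchronicity, all at the transition state.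

With both transition states in view, the bromo-bearing carbon at carbon path is favoured over the bromo-bearing carbon at oxygen path, of the paths computed, and the barrier in electronic energy above the separated molecules at ωB97M-V/def2-TZVP//B3LYP-D3(BJ)/def2-SVP in the gas phase of the bromo-bearing carbon at oxygen path lies 4.0 kcal/mol above that of the bromo-bearing carbon at carbon path.

The products come next, with the bromine-bearing carbon bonded to O6 in one ring and to C8 in the other. For these two rings, the reaction energy in electronic energy between the separate, relaxed molecules of the two sides at ωB97M-V/def2-TZVP//B3LYP-D3(BJ)/def2-SVP in the gas phase on the bromo-bearing carbon at oxygen path, -54.7 kcal/mol, is higher than that on the bromo-bearing carbon at carbon path, -58.2 kcal/mol. Turning to the method that built the geometries, the barrier in electronic energy above the separated molecules at B3LYP-D3(BJ)/def2-SVP in the gas phase on the bromo-bearing carbon at oxygen path, 14.5 kcal/mol, is higher than that on the bromo-bearing carbon at carbon path, 10.5 kcal/mol.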